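Let us start with what the forecaster could see, and what not. On the board it had the two drawn molecules, the product, the list of bonds that change, and the question; of the calculation it had no number at all. We have the same drawing in front of us: `C/[N:7]=[N:1]/[NH2:6].CC[C:5](C)=[CH2:3]>>[H]/[N:6]=[N:1]/[N:7](C)[C:5](C)(CC)[CH3:3]`. To fix the names, partner A is `C/[N:7]=[N:1]/[NH2:6]`, which bears N1, N6, N7 and H6, and partner B is `[CH2:3]=[C:5](C)CC`, which bears C3 and C5.

We read the drawing together. H6 sits on N6 at one end of the chain of three nitrogen atoms, and N7, with its methyl group, sits at the other end. C3 is the methylene end of the alkene, and C5 carries a methyl and an ethyl group. C3-H6 forms, C5-N7 forms, N6-H6 breaks. The double bond drawn between N7 and N1 in the reactant is drawn between N1 and N6 in the product, and C5-C3 drops to a single bond. At the transition state the reacting atoms form a ring of six atoms.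

Now the reasoning from the structures alone. The forecaster pictured one cyclic event with no charged intermediate. The forecaster argued that a neutral nitrogen-hydrogen bond adding across a plain alkene should be demanding, since the alkene would be a poor acceptor and the pi system of the nitrogen chain would be disrupted as well. The alkyl groups on C5 were expected to help somewhat, and the methyl group on N7 was thought to make that nitrogen slightly more nucleophilic. It reasoned that the climb would still be a high one. For the hydrogen, the forecaster expected a transfer caught roughly midway, with N6-H6 stretched moderately and C3-H6 still long. The forecaster thought the step should release some energy, so the saddle point should sit near the middle of the path.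

We turn to the optimised saddle point, and to the hydrogen on its way. On the carbon side we find a C3-H6 distance of 1.37 Å at the transition state, and the forecast of 1.45 Å for C3-H6 came out 0.08 Å too long, which counts as a hit. On the nitrogen side the structure has an N6-H6 distance of 1.28 Å. The forecast of 1.25 Å for N6-H6 came out 0.03 Å too short, which counts as a hit. The heavy-atom contact across the ring shows a C5-N7 distance of 2.09 Å.

How far along is each bond? A word on the measure we use: the bond orders are of Wiberg's kind, in the IAO basis and the charges are IAO charges, at B3LYP-D3(BJ)/def2-SVP. By that measure C3-H6 stands at 43% of its change in bond order at the transition state, and N6-H6 stands at 45% of its change in bond order. For the carbon-nitrogen contact, C5-N7 stands at 44% of its change in bond order. Over the set, the three forming and breaking bonds have made 44% of their change in bond order on average. As for where the saddle point lies on the path, the blind forecast that the transition state would be central holds: the saddle point is central.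

That leaves the height of the climb. Our convention: barriers are counted from the complex of the two partners; unless something else is named they are given in electronic energy, in the gas phase, at ωB97M-V/def2-TZVP//B3LYP-D3(BJ)/def2-SVP. One functional puts on the board a barrier of 40.0 kcal/mol in electronic energy above the complex of the two partners at M06-2X/def2-TZVP//B3LYP-D3(BJ)/def2-SVP in the gas phase. The reference value we use is a barrier of 40.5 kcal/mol in electronic energy above the complex of the two partners at ωB97M-V/def2-TZVP//B3LYP-D3(BJ)/def2-SVP in the gas phase. Set against that number, the blind forecast of 36.0 kcal/mol for the barrier in electronic energy above the complex of the two partners at ωB97M-V/def2-TZVP//B3LYP-D3(BJ)/def2-SVP in the gas phase came out 4.5 kcal/mol too low.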